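Notes for later: one step, forecast against calculation. Start with what the forecaster could see: the two structures, the bonds that change between them, the level and the medium. It could see no energy, no length, no charge and no bond order. So everything in the forecast has to come from reading the drawing.

The drawing: `CCC[C:6](=[O:9])[SiH2:1]C>>CCC[C:6][O:9][SiH2:1]C`.

The step drawn here, read from left to right, is a 1,2-shift of silicon from carbon to oxygen in an acylsilane.

Read the left side atom by atom. C6 carries the propyl chain, a double bond to O9, and Si1. Si1 carries a methyl group and two hydrogens. Now the right side. C6 has two neighbours left, the propyl chain and O9. O9 now bridges C6 and Si1, and Si1 keeps its methyl group and its two hydrogens. One molecule goes in and one comes out, so nothing from outside takes part. Si1-O9 forms, Si1-C6 breaks, and C6-O9 drops to a single bond.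

Now the forecast, kept to what leads to its guesses. The forecaster pictured Si1 partly bonded to both C6 and O9 on its way across. The forecaster reasoned that silicon should prefer oxygen over carbon, and that the lone pair on O9 should ease the carbene centre at C6. The forecaster expected a carbene to be high in energy even so, and it reasoned that the step should run clearly uphill. The barrier should sit above that climb. Bending Si1 toward O9 while the Si1-C6 bond loosens should cost energy too. The forecaster guessed a value for the barrier from these costs.

The look of the transition state came from the same line of thought. The forecaster reasoned that an uphill step should have a transition state resembling the product. Si1-C6 should be stretched beyond its normal length at that point, and Si1-O9 should be fairly short already. The C6-O9 bond should have lost much of its double-bond character. The forecaster guessed a length for each of the two bonds from this. The forecaster concluded that the transition state would be late.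

Over to the calculation, energies to begin with. Unless something else is named, an energy here is an enthalpy at PBE0-D3(BJ)/def2-TZVP on geometries from B3LYP-D3(BJ)/def2-SVP in the gas phase and a barrier is counted from the reactant at its lowest located minimum.

What separates the two ends of the step? The calculation assigns a reaction energy of 30.9 kcal/mol at PBE0-D3(BJ)/def2-TZVP//B3LYP-D3(BJ)/def2-SVP in the gas phase, in enthalpy, between the reactant and the product, each at its lowest located minimum.

And how high is the saddle point between them? The climb comes out as a barrier of 31.4 kcal/mol at PBE0-D3(BJ)/def2-TZVP//B3LYP-D3(BJ)/def2-SVP in the gas phase, in enthalpy, above the reactant at its lowest located minimum.

The blind forecast of 30.0 kcal/mol for the barrier in enthalpy above the reactant at its lowest located minimum at PBE0-D3(BJ)/def2-TZVP//B3LYP-D3(BJ)/def2-SVP in the gas phase turned out 1.4 kcal/mol too low, which counts as a hit.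

On to the geometry, one bond at a time. The silicon-carbon bond shows Si1-C6 measuring 1.95 Å at the reactant end of the path and Si1-C6 measuring 2.06 Å at the transition state.

The forecast of 2.25 Å for Si1-C6 turned out 0.19 Å too long.

Next the silicon-oxygen bond, where the saddle point has Si1-O9 measuring 1.83 Å.

The forecast of 1.90 Å for Si1-O9 turned out 0.07 Å too long, which counts as a hit.

The path ends with Si1-O9 measuring 1.74 Å at the product end of the path.

What motion carries the molecule across? The saddle point has a single imaginary frequency of 154i cm-1. Of the stretching of the two forming and breaking bonds in the imaginary mode, Si1-O9 makes up 29%, and of the stretching of the two forming and breaking bonds in the imaginary mode, Si1-C6 makes up 71%.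

Then the electrons, and a convention for them: the bond orders are of Wiberg's kind, in the IAO basis and the charges are IAO charges, at B3LYP-D3(BJ)/def2-SVP.

Silicon starts with a charge of 0.71 e on Si1 at the reactant end of the path and moves on to a charge of 0.96 e on Si1 at the transition state. The carbon shows a charge of 0.15 e on C6 at the reactant end of the path and a charge of 0.05 e on C6 at the transition state. The oxygen shows a charge of -0.38 e on O9 at the reactant end of the path and a charge of -0.45 e on O9 at the transition state.

How far have the bonds come at the saddle point? The calculation assigns Si1-O9 with a bond order of 0.45, Si1-C6 with a bond order of 0.46 and C6-O9 with a bond order of 1.59. Si1-O9 has made 64% of its change in bond order. Si1-C6 has made 50% of its change in bond order. On average the two forming and breaking bonds stand at 57% of their change in bond order.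

As for the look of the saddle point, the blind forecast that the transition state would be late does not hold: the saddle point is central.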